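A: In `C/[N:8]=[CH:7]/[CH:6]=[CH:5]\[O:3][C:4](=O)c1cccc(F)c1>>C[N:8](/[CH:7]=[CH:6]\[CH:5]=[O:3])[C:4](=O)c1cccc(F)c1`, which bonds have to be made and broken, and what does the calculation give for this step?

B: N8-C4 forms and O3-C4 breaks. As drawn, from left to right, this step is a 1,5-shift of an acyl group from oxygen to nitrogen. Let us take it slowly, one side at a time, and read only what the drawing gives us. The left side is one neutral molecule, and its backbone is a chain of five atoms: N8, C7, C6, C5 and O3. Nitrogen stands at one end of that chain and oxygen at the other. N8 is an imine nitrogen, joined to C7 by a double bond, and it carries a methyl group. O3 is the single-bonded oxygen of an enol ester, with C5 on one side of it and the acyl carbon C4 on the other. C5 is joined to C6 by a double bond, and C6 is joined to C7 by a single bond. At C4 sit a carbonyl oxygen and a benzene ring with a fluorine meta to C4. The right side is again one neutral molecule, with C4 now bonded at the nitrogen end of the chain. N8 is an amide nitrogen there, and O3 is an aldehyde oxygen. C5-O3 rises to a double bond, and C6-C5 drops to a single bond. C7-C6 rises to a double bond, and N8-C7 drops to a single bond. Throughout this class one molecule becomes another; each reaction energy is the difference between the reactant and the product, each at its lowest located minimum: what the product side has, less what the reactant side has; geometries, harmonic frequencies and energies are all computed at B3LYP-D3(BJ)/def2-SVP in the gas phase. This step's reaction energy: -6.1 kcal/mol in electronic energy, -5.4 kcal/mol with zero-point energy; the correction is +0.7 kcal/mol. Zero-point energy is what vibrations hold even at absolute zero; no molecule is gained or lost here, so the correction reflects stiffer or softer vibrations, not more or fewer of them. Class aside, over 14,077 computed steps in which one molecule becomes another, none larger than 26 non-hydrogen atoms, the median of the corrections is 0.0 kcal/mol and four in five fall between -0.9 kcal/mol and +1.8 kcal/mol; for a step whose class is not counted, that gives: the electronic reaction energy as it stands, margin 1.8 kcal/mol. Set apart as this class, 156 counted steps show a median correction of +0.8 kcal/mol, with +0.3 kcal/mol to +1.3 kcal/mol for four in five; the step told here stands inside that range. For a further step of the class: add 0.8 kcal/mol to its electronic reaction energy to obtain the one with zero-point energy; margin 0.5 kcal/mol (how far that range reaches from its median); the two margins come from how far the corrections scatter; the error of the level itself is in neither. Worked on this step, the rule by the count of molecules keeps -6.1 kcal/mol; computed: -5.4 kcal/mol; 0.7 kcal/mol apart, inside the count's margin of 1.8 kcal/mol. With the class's median instead, -6.1 kcal/mol plus 0.8 kcal/mol makes -5.3 kcal/mol, 0.1 kcal/mol away from the computed -5.4 kcal/mol, inside the class's margin of 0.5 kcal/mol; the nearer estimate is the class's.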